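`O=C[C:7]1=[CH:5][CH:2]=[CH:1][CH2:3][S:6](=O)(=O)[CH2:8]1`

Bonds to track in this step: C3-S6 and C8-S6, in `O=C[C:7]1=[CH:5][CH:2]=[CH:1][CH2:3][S:6](=O)(=O)[CH2:8]1>>O=C[C:7](/[CH:5]=[CH:2]\[CH:1]=[CH2:3])=[CH2:8].O=[S:6]=O`. The step drawn here, read from left to right, is a cheletropic loss of sulfur dioxide from a 2,7-dihydrothiepine 1,1-dioxide to a hexa-1,3,5-triene whose middle double bond is cis along the chain.

Left side: `O=C[C:7]1=[CH:5][CH:2]=[CH:1][CH2:3][S:6](=O)(=O)[CH2:8]1` is one seven-membered ring of six carbons and one sulfur. Its sulfur, S6, carries two oxygens and stands between two methylene carbons, C3 and C8. C3 has C1 as its other neighbour, and C1 carries one hydrogen. C8 has C7 as its other neighbour, and C7 carries the formyl group and has no hydrogen. The ring's drawn double bonds are C1-C2 and C5-C7. Right side: two separate molecules. One is `[CH2:3]=[CH:1]/[CH:2]=[CH:5]\[C:7](=[CH2:8])C=O`, an open chain of six carbons running C3, C1, C2, C5, C7, C8, with the formyl group on C7 and methylene carbons at both ends. The other is `O=[S:6]=O`, where S6 has its two oxygens and a bond to neither C3 nor C8. C3-S6 and C8-S6 break, and the drawing has no new bond between atoms that were unbonded on the left. C1-C2 drops to a single bond, and so does C5-C7. C3-C1 rises to a double bond, as do C2-C5 and C7-C8.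

The two levels differ in how the energy is computed, not in the structures: the geometries are those of B3LYP-D3(BJ)/def2-SVP; each reaction energy is taken between the separate, relaxed molecules of the two sides; the comparison is of electronic energies in the gas phase. The reaction energy of this step is 15.5 kcal/mol at B3LYP-D3(BJ)/def2-SVP, 19.0 kcal/mol at B3LYP-D3(BJ)/def2-TZVP: a shift of +3.5 kcal/mol. Among the 137 steps counted for this class, the shift has a median of +3.2 kcal/mol, eight of ten from +1.7 kcal/mol to +3.9 kcal/mol; this step, one of those counted, lies inside that span. For a further step in this class, add 3.2 kcal/mol to its reaction energy at B3LYP-D3(BJ)/def2-SVP to estimate the one at B3LYP-D3(BJ)/def2-TZVP, give or take 1.5 kcal/mol, as far as that span reaches from the median; that margin is on the change of level alone. For this step the rule yields 15.5 kcal/mol plus 3.2 kcal/mol, that is 18.7 kcal/mol; the value computed at B3LYP-D3(BJ)/def2-TZVP is 19.0 kcal/mol; the difference, 0.3 kcal/mol, is inside the margin.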